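How high is the barrier for this step, and what does the drawing say about its course?

`[CuH:3]<-1(<-[C]2N(c3c(cccc3C)C)C=CN2c2c(C)cccc2C)<-[CH:2](=[CH2:1]1)CO[C@]1(c2c(NC(=O)O1)ccc(Cl)c2)C(F)(F)F>>[Cu:3](<-[C]1N(c2c(cccc2C)C)C=CN1c1c(C)cccc1C)[CH2:1][CH2:2]CO[C@]1(c2cc(Cl)ccc2NC(=O)O1)C(F)(F)F`

The drawing carries no name, and it is read from the metal outward. At the start, Cu3 holds H3 directly, and C1 and C2 of a terminal alkene hold to it together, side-on. The ligands on Cu3 at the start include a dixylyl imidazolylidene carbene. The carbene stays on Cu3 throughout, and its ring is untouched by the change. C1 is the methylene of the alkene, and C2 is its inner carbon. C2 carries an ether side chain that ends in a cyclic carbamate fused to a chlorinated benzene ring, and the ring carbon bearing the ether oxygen also bears a trifluoromethyl group. That part of the molecule keeps its bonds and its drawn configuration.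

The change drawn is an insertion of an alkene into a copper-hydrogen bond that leaves copper on the end carbon. In the drawing C2-H3 forms while Cu3-H3 and Cu3-C2 break. At the end, Cu3 is bonded to the carbene carbon and to C1, and C2 is a saturated carbon bearing the former H3.

The drawing leaves some questions open. Which way round does the hydrogen and the copper add? The drawing fixed the direction of addition, the calculation did not find it, and the direction with Cu3 on C2 is not part of this account. Does another group of the molecule compete for the hydride? No other reactive group of the molecule was tried. What comes before the start?

This is one step of the cycle, from a complex taken as formed.

Which spin state applies? The complex was taken as a singlet throughout.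

Both energies and geometries stem from a neural network potential named OrbMol v2; the potential was trained to reproduce ωB97M-V/def2-TZVPD, and a small network, taught at that level on copper hydride insertions that leave copper on the inner carbon and on like steps at other metals, but on none that leave copper on the end carbon, corrected both geometries and energies.

How far has H3 moved at the saddle point? At the start Cu3-H3 is 1.56 Å, at the transition state 1.62 Å. C2-H3 is 1.60 Å in the transition state. Has the metal let go of C2 by then? Cu3-C2 is 2.03 Å both at the start and at the saddle point. Does the alkene bond stretch? C2-C1 is 1.38 Å at the start and 1.44 Å in the transition state. What of the shape after the saddle point? Bond lengths at the end are left out, as too few were checked.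

The measure is gas-phase electronic energy, from the first minimum.

The path from the start passes through a saddle point 15.7 kcal/mol above the start.

One starting conformer stands behind the barrier.

How much energy does the step release? Counted from the start, the final form is 22.2 kcal/mol lower. That leaves an activation barrier of 37.9 kcal/mol for the way back. What do these energies leave out? Electronic energies hold no zero-point energy, and a hydrogen moves in this step.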